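`CC(=O)[N:1]1[CH2:3][CH2:5][N:4](c2c(C(=O)N3CCN(C(=O)C4CC4)CC3)cnc3ccc(F)cc23)[CH2:2][CH2:6]1`

The atoms and their bonds stay the same on both sides of this step. The acetyl group stays on N1. The quinoline stays on N4. Start and end share one drawing: `CC(=O)[N:1]1[CH2:3][CH2:5][N:4](c2c(C(=O)N3CCN(C(=O)C4CC4)CC3)cnc3ccc(F)cc23)[CH2:2][CH2:6]1` I read the moving part off the labels: the ring C3-C5-N4-C2-C6-N1. N1 joins C3 and C6, and N4 joins C5 and C2. The motion is a piperazine ring leaving its chair. I take every figure from one source. Behind both energies and geometries stands OrbMol v2 (a neural network potential).

The forecaster began at N1, where the acetyl group held the nitrogen almost flat and tied up its electrons with the carbonyl, which was taken to ease the torsion and let C3 and C6 twist more freely than in a saturated carbocycle, though the oxygen and methyl still pressed on those methylenes. At N4 the forecaster saw the piperazine wedged between the quinoline's carboxamide and peri hydrogen, and reasoned that the aryl group sat roughly perpendicular to the local nitrogen plane, with N4 fairly pyramidal and its substituent equatorial in the chair. Leaving the chair was thought to bring eclipsing along C3-C5 and C2-C6 and a flagpole contact across the ring, which a twist form mostly avoided while the aryl group stayed pseudo-equatorial. The starting point was the familiar saturated ring, with its barrier and its twist form above the chair. The amide nitrogen was thought to take a little off both values, and the crowded aryl group to add a little back. The forecaster therefore committed to a barrier and an endpoint each a little under those of the saturated ring.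

Now the calculation. A chair lies at the start and a boat-like form at the end. The opposite chair lies beyond this step and was left out. I look at the nitrogens first. The total of the bond angles around N4 reads 353° in the transition state, against about 360° in the chair and about 355° in the boat-like form. N4 comes out flatter in the chair than the forecaster guessed. In the chair the total of the bond angles around N1 is about 360°, at the transition state 358°, in the boat-like form about 360°. Now the energies. Barriers count from the first minimum, in gas-phase electronic energy, unless said otherwise. The path gives a climb of 3.1 kcal/mol in electronic energy to the saddle point and a free energy barrier of 4.1 kcal/mol at 298 K (Grimme's treatment of low modes). The path was followed from a single starting conformer. The guess for the barrier in electronic energy, 9.5 kcal/mol, lay 6.4 kcal/mol too high. The potential was trained to match ωB97M-V with def2-TZVPD. Now the far end. The second minimum sits 5.4 kcal/mol below the first in electronic energy. In free energy at 298 K the end lies at -3.5 kcal/mol against the start. The path also holds a return barrier of 8.5 kcal/mol in electronic energy. For the end minus the start in electronic energy the forecast was 4.5 kcal/mol, 9.9 kcal/mol too high.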